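`C[C:8](=O)[O:2][N-:3][C:9](=[O:6])[C:7](C)(C)c1ccc(Br)cc1`

C7-N3 has to form, while C7-C9 and N3-O2 have to break, in the step `C[C:8](=O)[O:2][N-:3][C:9](=[O:6])[C:7](C)(C)c1ccc(Br)cc1>>C[C:8](=O)[O-:2].C[C:7](C)(c1ccc(Br)cc1)[N:3]=[C:9]=[O:6]`. The step drawn here, read from left to right, is a Lossen rearrangement of an O-acyl hydroxamate anion to an isocyanate and a carboxylate ion. Take the drawing atom by atom. The formal negative charge sits on N3, and N3 has two neighbours: C9 of the carbonyl group, which also carries O6, and O2, which carries the acetyl group through C8. C7 is a quaternary carbon: it holds two methyl groups, a bromophenyl ring and C9. Right of the arrow, C7 stands on N3, C9 sits between N3 and O6, and O2 has left with C8 as a carboxylate ion that bears the negative charge. C9-N3 rises to a double bond. Three things stay open: how high the path climbs, where its transition state lies, and in what order the bonds change.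

Before any figure, the terms must be plain. What follows is electronic energy at B3LYP-D3(BJ)/ma-def2-SVP (with p functions on hydrogen) in a conductor-like polarizable continuum model of water, with each barrier counted from the minimum at the reactant end of the path, wherever nothing else is named; the geometries were optimised in that medium too. Charges are IAO charges and bond orders are Wiberg bond orders in the IAO basis.

Now to the atoms themselves: where do C7, N3 and O2 stand on the climb, and how much energy has it cost by then? Once 25% of the stretch of the path in which the bonds change lies behind, the electronic energy at B3LYP-D3(BJ)/ma-def2-SVP (with p functions on hydrogen) in a conductor-like polarizable continuum model of water has come to 21.9 kcal/mol above the minimum at the reactant end of the path; C7-N3 measures 2.29 Å (bond order 0.11), C7-C9 measures 1.73 Å (0.67), N3-O2 measures 1.94 Å (0.51).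

Next, the pass itself. Where on the way does the transition state lie? The transition state comes at 36% of the stretch of the path in which the bonds change. And how high is it? The calculation finds a barrier of 24.8 kcal/mol at B3LYP-D3(BJ)/ma-def2-SVP (with p functions on hydrogen) in a conductor-like polarizable continuum model of water, in electronic energy, above the minimum at the reactant end of the path. Beside that figure stands a barrier of 30.9 kcal/mol at ωB97M-V/def2-TZVP//B3LYP-D3(BJ)/ma-def2-SVP (with p functions on hydrogen) in a conductor-like polarizable continuum model of water, in electronic energy, above the minimum at the reactant end of the path. What do C7-N3, C7-C9 and N3-O2 measure at that point? Once 36% of the stretch of the path in which the bonds change lies behind, the electronic energy at B3LYP-D3(BJ)/ma-def2-SVP (with p functions on hydrogen) in a conductor-like polarizable continuum model of water has come to 24.8 kcal/mol above the minimum at the reactant end of the path; C7-N3 measures 2.22 Å (bond order 0.21), C7-C9 measures 1.85 Å (0.48), N3-O2 measures 2.09 Å (0.29). How far have the bonds come there? Judged by how far the bond changes have come at the transition state, 46% on average (under 40% early, over 60% late), the transition state is central; the per cent of the stretch says where it lies on the way, which is another measure. Is N3-O2 further along than C7-N3? At the transition state, N3-O2 is further along than C7-N3. And against C7-C9? N3-O2 is further along than C7-C9 at the transition state.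

Do the bonds change together or one after the other? Along the path N3-O2 changes before C7-N3, and along the path C7-C9 changes before C7-N3. Along the path the bonds change in one stage. Where on the stretch does each bond reach the midpoint of its change? N3-O2 has made half of its change by 28% of the stretch of the path in which the bonds change, C7-C9 has made half of its change by 37% of that stretch, and C7-N3 has made half of its change by 62% of that stretch.

Now the far side of the pass: what do C7-N3, C7-C9 and N3-O2 measure there? Once 97% of the stretch of the path in which the bonds change lies behind, the electronic energy at B3LYP-D3(BJ)/ma-def2-SVP (with p functions on hydrogen) in a conductor-like polarizable continuum model of water has come to 17.3 kcal/mol below the minimum at the reactant end of the path; C7-N3 measures 1.56 Å (bond order 0.82), C7-C9 measures 2.20 Å (0.05), N3-O2 measures 2.79 Å (0.01). The path goes on beyond the point at 97% of that stretch: the energy there is still 19.3 kcal/mol above the minimum at the product end of the path. For the whole step the calculation gives a -36.6 kcal/mol reaction energy at B3LYP-D3(BJ)/ma-def2-SVP (with p functions on hydrogen) in a conductor-like polarizable continuum model of water, in electronic energy, between the minima at the two ends of the path.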